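`C[C:2]1([CH3:8])NC[C:5]1=O`

Two methyl groups and the ring nitrogen sit on C2, and a ketone oxygen sits on its neighbour C5, in the reaction `C[C:2]1([CH3:8])NC[C:5]1=O>>C[C:2](NC[CH:5]=O)=[CH2:8]`. The steps of one class all share one pattern of changing bonds between the same elements; in this step a carbon-hydrogen bond forms, a carbon-carbon bond breaks, a carbon-hydrogen bond breaks and a carbon-carbon single bond becomes a double bond; the members are steps that start from one molecule, taken from two public data sets and computed anew. The class takes in which changing bonds share an atom and leaves out all else in a structure; in size the members go up to 10 non-hydrogen atoms.

The reactant is a four-membered ring of one nitrogen and three carbons: C2, the nitrogen, a ring methylene and the carbonyl carbon C5. The nitrogen carries one hydrogen and links C2 to the methylene, and the methylene links the nitrogen to C5. The single bond between C5 and C2 closes the ring. One of the two methyl groups on C2 is labelled: its carbon is C8, and one of its three hydrogens is H8.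

In this step C2-C5 breaks, and the ring opens. C8-H8 breaks and C5-H8 forms, and C8-C2 rises to a double bond. At the saddle point the reacting atoms C2, C5, C8 and H8 form a ring of four atoms. The product is an open chain: C2 now bears a methylene end, C8, by its new double bond, beside the methyl group and the nitrogen, and C5 is an aldehyde carbon bearing the former H8, its oxygen and the methylene next to the nitrogen.

Electronic energies in the gas phase, barriers from the minimum at the reactant end of the path; both levels on geometries from B3LYP-D3(BJ)/def2-SVP. This step's barrier reads 76.8 kcal/mol at M06-2X/def2-TZVP and 78.4 kcal/mol at ωB97M-V/def2-TZVP, a move by +1.6 kcal/mol. Of its class 309 steps are computed alike: for them that move has a median of +0.2 kcal/mol, and eight of ten lie between -1.6 kcal/mol and +1.3 kcal/mol: this step lies over the upper end of that span. The class's median move is small, +0.2 kcal/mol, so it is the allowance that counts; what carries over to a next step computed alike is the barrier at M06-2X/def2-TZVP plus the class's median, with an allowance of 1.8 kcal/mol, as an estimate of the barrier at ωB97M-V/def2-TZVP: the sum lay that near in eight of ten or more of the steps counted. With nothing added this step's barriers at M06-2X/def2-TZVP and at ωB97M-V/def2-TZVP lie 1.6 kcal/mol apart; once the median is added the distance is 1.4 kcal/mol (the sum: 77.0 kcal/mol): within the allowance; the allowance is the greater distance from the median to an end of the span, so a step past the end nearer the median may still lie within it. The 309 steps counted include this step.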